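The forecaster had the drawn structures before it and no number of the calculation. The reaction as drawn is `[CH2:5]=[NH+:7][CH2-:6].C[C:3](C)=[CH:8]C1OCCO1>>C[C:3]1(C)[CH2:5][NH:7][CH2:6][C@@H:8]1C1OCCO1`. The step drawn here, read from left to right, is a 1,3-dipolar cycloaddition of an azomethine ylide to an alkene. Partner A is `[CH2:5]=[NH+:7][CH2-:6]`, which bears C5, C6 and N7, and partner B is `C[C:3](C)=[CH:8]C1OCCO1`, which bears C3 and C8.

What does the drawing settle? Partner A has C5 and C6 as its two ends, each joined to N7. Partner B carries two methyl groups on C3 and, on C8, a ring of five atoms with two oxygens in it. Two bonds form, C5-C3 and C6-C8, and they close a new ring of five atoms. C3-C8 drops to a single bond, and so does C5-N7. The drawing leaves open the height of the barrier, the lengths of the new bonds at the saddle point and the look of the transition state.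

What did the forecaster make of these structures? The forecaster reasoned that an unsubstituted partner A would be a high-lying and strongly nucleophilic dipole. It reasoned that partner B would be unactivated by any acceptor. The forecaster thought that the frontier gap would be modest and the step strongly exothermic. The forecaster concluded that the transition state would be early and the barrier low. The forecaster expected the two methyl groups to add to that barrier, since C3 would have to pyramidalize toward a quaternary centre. Bond formation at C3 should trail, and those methyl groups should ease any positive or radical character there. The forecaster expected C5-C3 to be clearly longer than C6-C8 at the transition state. Both should still stand distant from their final lengths.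

How high is the barrier? For every energy that comes, unless something else is named, barriers are counted from the complex of the two partners and given in electronic energy with zero-point energy, in the gas phase, at ωB97M-V/def2-TZVP//B3LYP-D3(BJ)/def2-SVP. On the geometries optimised at B3LYP-D3(BJ)/def2-SVP, the saddle point's and those of the minima on both sides, the barrier in electronic energy with zero-point energy above the complex of the two partners in the gas phase comes to 5.4 kcal/mol at B3LYP-D3(BJ)/def2-SVP, 5.4 kcal/mol at M06-2X/6-311+G(d,p), 6.8 kcal/mol at ωB97X-D/def2-SVP, 8.1 kcal/mol at ωB97X-D/def2-TZVP and 6.2 kcal/mol at ωB97M-V/def2-TZVP. The blind forecast of 12.0 kcal/mol for the barrier in electronic energy with zero-point energy above the complex of the two partners at ωB97M-V/def2-TZVP//B3LYP-D3(BJ)/def2-SVP in the gas phase proved 5.8 kcal/mol too high.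

What lies at the end of the path? The calculation arrives at a reaction energy of -62.9 kcal/mol between the minima at the two ends of the path, in electronic energy with zero-point energy at ωB97M-V/def2-TZVP//B3LYP-D3(BJ)/def2-SVP in the gas phase.

Which pair of frontier orbitals lies closer? The gap from the HOMO of partner A to the LUMO of partner B at B3LYP-D3(BJ)/def2-SVP, 4.6 eV, is smaller than the gap from the HOMO of partner B to the LUMO of partner A at B3LYP-D3(BJ)/def2-SVP, 6.8 eV.

What does it cost to bring the partners into the shape of the saddle point? The electronic distortion energy of partner A at B3LYP-D3(BJ)/def2-SVP in the gas phase, 5.1 kcal/mol, is smaller than that of partner B, 7.1 kcal/mol. Against that stands an electronic interaction energy of -15.2 kcal/mol between the two distorted partners at the transition state at B3LYP-D3(BJ)/def2-SVP in the gas phase.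

How long are the new bonds at the saddle point? The optimised structure has a C5-C3 distance of 2.43 Å at the transition state. The forecast of 2.35 Å for C5-C3 proved 0.08 Å too short, which counts as a hit. The new bond at C8 comes in as a C6-C8 distance of 2.56 Å. The forecast of 2.15 Å for C6-C8 proved 0.41 Å too short. The guess that C5-C3 would be clearly longer than C6-C8 at the transition state did not hold: C5-C3 is the shorter of the two. The path ends with a C5-C3 distance of 1.55 Å at the product end of the path and a C6-C8 distance of 1.56 Å.

What remains is the look of the transition state. By bond order is meant the Wiberg bond order in the IAO basis, by charge the IAO charge, at B3LYP-D3(BJ)/def2-SVP. Electron density moves between the partners: partner A has given up 0.13 e of charge at the transition state, and partner B has taken up 0.13 e of charge at the transition state. The saddle point carries C5-C3 with a bond order of 0.24 at the transition state and C6-C8 with a bond order of 0.22. Beside them stand C5-N7 with a bond order of 1.33, C3-C8 with a bond order of 1.61 and N7-C6 with a bond order of 1.37. Along the path the bonds change in one stage. At the transition state, C5-C3 and C6-C8 are about equally far along. C5-C3 has made 25% of its change in bond order at the transition state, and C6-C8 has made 22% of its change in bond order. On average the two forming bonds stand at 24% of their change in bond order. The blind forecast that the transition state would be early holds: the transition state is early.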